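Student: Which bonds have to change in `C[C:1]1=[N+:7]([O-:2])CCC1.FC(F)(F)[N:4]=[CH2:6]>>C[C@@:1]12CCC[N:7]1[O:2][N:4](C(F)(F)F)[CH2:6]2`, and how do I read this step?

Tutor: Two bonds have to be made, C1-C6 and O2-N4, and no pair of atoms comes apart. As drawn, from left to right, this step is a 1,3-dipolar cycloaddition of a nitrone to an imine. This way round is one of two ways in which these two partners could add; calculation alone does not settle which way such partners take in an experiment.

On the left stands the nitrone, a five-membered ring of N7, C1 and three methylene carbons. C1 carries a methyl group and is double-bonded to N7, which bears a formal positive charge. O2 is bonded to N7 and bears a formal negative charge. Its partner is the imine, with a double bond between C6 and N4. C6 is a methylene end with two hydrogens, and N4 carries the trifluoromethyl group.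

On the right stands one neutral molecule of two fused five-membered rings that share the C1-N7 bond. The new ring consists of C1, N7, O2, N4 and C6. C1-N7 drops to a single bond, and C6-N4 drops to a single bond. C1 is bonded to the methyl group, a ring methylene carbon, N7 and C6, and it is a stereocentre as drawn. N4 is bonded to C6, O2 and the carbon of the trifluoromethyl group, and N7, O2 and N4 form a chain of three heteroatoms.

The geometries come from B3LYP-D3(BJ)/def2-SVP and stay the same at both levels; all energies are electronic energies in the gas phase; reaction energies are differences between the separate, relaxed molecules of the two sides. At B3LYP-D3(BJ)/def2-SVP this step's reaction energy is 6.2 kcal/mol; at ωB97M-V/def2-TZVP it is 2.2 kcal/mol: a shift of -4.0 kcal/mol. Among the 73 steps counted for this class, the same change of level shifts the reaction energy by -2.9 kcal/mol in the median, by -5.4 kcal/mol to -1.5 kcal/mol in eight of ten; not among those counted, this step lies inside that span. With a further step of this class in hand, the reaction energy at ωB97M-V/def2-TZVP is estimated as the one at B3LYP-D3(BJ)/def2-SVP less 2.9 kcal/mol, with a margin of 2.5 kcal/mol (how far that span reaches from its median); it is the shift's spread that the margin measures: how near either level comes to the true value is another matter. On this step: 6.2 kcal/mol less 2.9 kcal/mol gives 3.3 kcal/mol; the calculation at ωB97M-V/def2-TZVP has 2.2 kcal/mol, 1.1 kcal/mol away, inside the margin.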